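The forecaster's first thought on seeing the structures was that the two reacting ends would differ sharply in character. The step as drawn runs `CC(C)O[C:4](=[O:1])[CH:5]=[C:2]=[O:3].C[C:7](C(F)(F)F)=[O:6]>>CC(C)O[C:4]1=[CH:5][C:2](=[O:3])[O:6][C@@:7](C)(C(F)(F)F)[O:1]1`. As drawn, from left to right, this step is a [4+2] cycloaddition of an alpha-oxoketene with a carbonyl compound to a 1,3-dioxin-4-one. Partner A is `CC(C)O[C:4](=[O:1])[CH:5]=[C:2]=[O:3]`, which bears O1, C2, O3, C4 and C5, and partner B is `C[C:7](=[O:6])C(F)(F)F`, which bears O6 and C7.

The drawing settles the connectivity. In partner A, O1 is the carbonyl oxygen of the ester group and sits on C4. C4 is joined to C5, and C5 is joined to C2, the central carbon of the ketene, which carries O3. Partner B offers its carbonyl group, O6 and C7, and C7 bears a methyl group and a trifluoromethyl group. Two bonds form, O1-C7 and C2-O6. In the drawn product C4-C5 rises to a double bond, while O1-C4, C5-C2 and C7-O6 each drop to a single bond. The drawn product carries a six-membered ring.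

The forecaster reasoned that C2 would be strongly electrophilic. It expected the conjugated ester carbonyl to activate that carbon further. A lone pair on O6 should therefore make first contact there. The forecaster argued that O1 would be a rather weak nucleophile for reaching C7. It thought the trifluoromethyl group would make C7 more electrophilic and O6 a poorer nucleophile. At the saddle point C2-O6 was expected to be largely made, and O1-C7 was expected to stay long. For the height of the barrier, the forecaster weighed a reactive ketene and an activated ketone against two expected costs. These would be the poor nucleophilicity of O6 and the need to bend the ketene. The forecaster concluded that one bond largely formed and the other only partly formed would make a central transition state. It reasoned that the ring would still be distant from its final geometry at that point.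

The height of the climb comes next. What follows is electronic energy at B3LYP-D3(BJ)/def2-TZVP on geometries from B3LYP-D3(BJ)/def2-SVP in the gas phase wherever nothing else is named, with each barrier counted from the complex of the two partners. Keeping the structures of the saddle point and of the minima on both sides as B3LYP-D3(BJ)/def2-SVP gave them, the barrier in electronic energy above the complex of the two partners in the gas phase is 7.8 kcal/mol at B3LYP-D3(BJ)/def2-SVP, 10.0 kcal/mol at B3LYP/6-31G(d), 12.5 kcal/mol at M06-2X/def2-TZVP, 8.4 kcal/mol at PBE0-D3(BJ)/def2-TZVP and 10.6 kcal/mol at B3LYP-D3(BJ)/def2-TZVP. The blind forecast of 19.0 kcal/mol for the barrier in electronic energy above the complex of the two partners at B3LYP-D3(BJ)/def2-TZVP//B3LYP-D3(BJ)/def2-SVP in the gas phase lies 8.4 kcal/mol over the calculated value. Across the whole path the step comes to a -6.4 kcal/mol reaction energy in electronic energy between the minima at the two ends of the path at B3LYP-D3(BJ)/def2-TZVP//B3LYP-D3(BJ)/def2-SVP in the gas phase.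

The frontier orbitals of the two partners are the next quantity to read. Partner A offers the HOMO of partner A at -7.2 eV at B3LYP-D3(BJ)/def2-SVP and the LUMO of partner A at -1.7 eV at B3LYP-D3(BJ)/def2-SVP. Partner B offers the HOMO of partner B at -7.9 eV at B3LYP-D3(BJ)/def2-SVP and the LUMO of partner B at -1.7 eV at B3LYP-D3(BJ)/def2-SVP. Of the two possible pairings, the gap from the HOMO of partner A to the LUMO of partner B at B3LYP-D3(BJ)/def2-SVP, 5.6 eV, is smaller than the gap from the HOMO of partner B to the LUMO of partner A at B3LYP-D3(BJ)/def2-SVP, 6.2 eV.

The geometry of the saddle point speaks to the bonds themselves. The optimised structure has an O1-C7 distance of 1.94 Å at the transition state. The forecast of 2.30 Å for O1-C7 is 0.36 Å longer than the calculated value. On the ketene side the same structure has a C2-O6 distance of 1.94 Å. The forecast of 1.75 Å for C2-O6 is 0.19 Å shorter than the calculated value. The path ends with an O1-C7 distance of 1.43 Å at the product end of the path and a C2-O6 distance of 1.41 Å.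

Distances alone leave open how the electrons have moved, and bond orders address that question. By bond order is meant the Wiberg bond order in the IAO basis, by charge the IAO charge, at B3LYP-D3(BJ)/def2-SVP. The two forming bonds carry a bond order of 0.31 for O1-C7 at the transition state and a bond order of 0.30 for C2-O6. Within the chain of partner A the calculation has a bond order of 1.22 for C4-C5, a bond order of 1.45 for O1-C4 and a bond order of 1.42 for C5-C2. The two remaining carbonyl bonds stand at a bond order of 1.54 for C7-O6 and a bond order of 2.03 for C2-O3. Along the path the bonds change in one stage, and along the path O1-C7 and C2-O6 change together. O1-C7 stands at 34% of its change in bond order at the transition state, and C2-O6 stands at 33% of its change in bond order. On average the two forming bonds stand at 34% of their change in bond order. The blind forecast that the transition state would be central does not hold: the saddle point is early.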